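Groups first, reading straight off the drawing: `CC(=O)/[CH:6]=[N+:8](\C)[CH2-:9].CN(C)[CH:7]=[CH2:2]>>CC(=O)[C@H:6]1[N:8](C)[CH2:9][C@H:7](N(C)C)[CH2:2]1`. In the first molecule, C6 carries the acetyl group and one hydrogen, and it is double-bonded to N8. N8 holds the formal positive charge and a methyl group. Its other neighbour, C9, is a methylene end with the formal negative charge. So the three-atom unit runs C6, N8, C9, with the acetyl group at one terminus and only hydrogens at the other. In the second molecule, C7 carries the dimethylamino group, C2 is an unsubstituted methylene end, and a double bond joins the two.

As drawn, from left to right, this step is a 1,3-dipolar cycloaddition of an azomethine ylide to an alkene.

A note on terms for later: by bond order is meant the Wiberg bond order in the IAO basis, by charge the IAO charge.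

Reading the labels across the arrow, C6-C2 forms and C9-C7 forms. Each new bond joins a terminus of the three-atom unit to one carbon of the double bond. So C6, the carbon with the acetyl group, ends up bonded to the methylene carbon C2, and C9 ends up bonded to C7, the carbon with the dimethylamino group. C2-C7 drops to a single bond, and so does C6-N8. The product as drawn has a five-membered ring with one nitrogen, a methyl group on that nitrogen, the acetyl group and the dimethylamino group on two ring carbons, and no formal charges. C6 and C7 are the two ring atoms drawn with defined stereochemistry. The transition state in the calculation is exo, with dimethylamino as the reference group, and s-cis for the carbonyl group on C6.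

From here on, here the level is B3LYP-D3(BJ)/def2-SVP in the gas phase, energies are told in electronic energy and a barrier is measured from the complex of the two partners, save where something else is named.

The atoms to watch along the path are C6 and C2, and C9 and C7. 25% into the stretch of the path in which the bonds change, the electronic energy at B3LYP-D3(BJ)/def2-SVP in the gas phase stands at 9.8 kcal/mol above the complex of the two partners; C6-C2 is 2.56 Å long (bond order 0.12), C9-C7 is 2.55 Å long (0.13).

Where does the transition state lie? The transition state lies at 48% of the stretch of the path in which the bonds change.

How high does it stand? The climb comes out as a barrier of 14.2 kcal/mol at B3LYP-D3(BJ)/def2-SVP in the gas phase, in electronic energy, above the complex of the two partners. Beside it stands a barrier of 15.3 kcal/mol at ωB97M-V/def2-TZVP//B3LYP-D3(BJ)/def2-SVP in the gas phase, in electronic energy, above the complex of the two partners.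

And how far have the bonds got by then? Judged by how far the bond changes have come at the transition state, 36% on average (under 40% early, over 60% late), the transition state is early; the per cent of the stretch says where it lies on the way, which is another measure. The path runs in one stage.

Back to C6 and C2, and C9 and C7, on the other side of the saddle point. 96% into the stretch of the path in which the bonds change, the electronic energy at B3LYP-D3(BJ)/def2-SVP in the gas phase stands at 18.9 kcal/mol below the complex of the two partners; C6-C2 is 1.75 Å long (bond order 0.88), C9-C7 is 1.68 Å long (0.90). The path goes on beyond the point at 96% of that stretch: the energy there is still 12.0 kcal/mol above the minimum at the product end of the path. For the whole step, the calculation gives a -30.9 kcal/mol reaction energy at B3LYP-D3(BJ)/def2-SVP in the gas phase, in electronic energy, between the minima at the two ends of the path. This step's reaction energy is better taken from ωB97M-V/def2-TZVP, which on the same geometries gives -42.3 kcal/mol.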